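Here is the structure: `Oc1c(c(ccc1NC(=O)[NH:7][C@@H:1]1[C@@H:3]([CH2:2][CH2:5][CH2:6][CH2:8]1)[O:4]C)Cl)S(=O)(C(C)C)=O`. I start at the isopropyl group. It hangs on a sulfonyl, and the sulfonyl sits on a benzene ring between a hydroxyl and a chlorine. I step around that ring to the urea, which stands beside the hydroxyl. The urea's far nitrogen is N7, and N7 holds C1 of a saturated carbocycle. C3 is the next ring atom, and it carries a methoxy group through O4. The remaining ring atoms, C2, C5, C6 and C8, are plain methylenes. No bond forms or breaks: this is a cyclohexane ring leaving its chair. The moving part is C3-C2-C5-C6-C8-C1, and the aromatic part hangs from it through N7. The source of both geometries and energies is a neural network potential, OrbMol v2. Now my questions. Which way do O4 and N7 point from the ring at the start? What shape does the ring take at the second minimum? How far does it pucker along the way? How much does the climb cost? In the chair, O4 on C3 is equatorial and N7 on C1 is axial. A chair with an axial group need not be the lower of the ring's two chairs. The ring sets out as a chair and finishes as a twist-boat. The ring's puckering amplitude is 0.56 Å in the chair, 0.58 Å in the transition structure and 0.79 Å in the twist-boat. The potential imitates ωB97M-V in def2-TZVPD. I turn to the energies now. Gas-phase electronic energy is meant, measured from the starting minimum. I read off a barrier of 11.4 kcal/mol. The barrier belongs to a single starting conformer. The second minimum sits 5.9 kcal/mol above the first. I also note 5.5 kcal/mol for the reverse step. This is the first leg of a ring inversion; the way on to the other chair was not computed.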